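The groups at the reacting atoms can be read directly from the reaction as drawn: `[CH:8]#[N+:7][NH-:1].COC[CH:9]=[CH2:4]>>COC[C@H:9]1[NH:1][N:7]=[CH:8][CH2:4]1`. In the first partner, `[CH:8]#[N+:7][NH-:1]`, a chain of three atoms runs from C8 through N7 to N1. Each end atom of this chain carries one hydrogen and no further substituent. The central atom, N7, carries no hydrogen and bears the formal positive charge, while N1 bears the formal negative charge. In the second partner, `COC[CH:9]=[CH2:4]`, the double bond joins C9 and C4. C4 is a methylene end with two hydrogens. C9 carries one hydrogen and a methoxymethyl group, and the ether oxygen of that group stands one carbon away from C9. This group is the one substituent other than hydrogen on any of the five reacting atoms, and neither partner contains a ring.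

As drawn, from left to right, this step is a 1,3-dipolar cycloaddition of a nitrile imine to an alkene.

Two bonds form in this step. The new bond C8-C4 joins the carbon end of the chain to the methylene end of the alkene, and so links two atoms that carry hydrogen alone beyond the atoms of the reaction. The new bond N1-C9 joins the nitrogen end of the chain to the alkene carbon that carries the methoxymethyl group. No bond is drawn as breaking. C8-N7, drawn as a triple bond in the first partner, drops to a double bond. C4-C9 drops to a single bond. N7-N1 is drawn as a single bond on both sides of the arrow.

The product, `COC[C@H:9]1[NH:1][N:7]=[CH:8][CH2:4]1`, is drawn without formal charges. It contains a ring of five atoms, which runs in sequence through C9, N1, N7, C8 and C4. N1 keeps its hydrogen, C8 keeps its hydrogen, and C4 is a ring methylene between C8 and C9. The methoxymethyl group stands outside the ring on C9, which is drawn with a defined configuration and has N1 and C4 as its ring neighbours.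

At the saddle point the reacting atoms form a ring of five atoms. The path was followed from that point down to both ends.

At B3LYP-D3(BJ)/def2-SVP in the gas phase: electronic energies, counted from the complex of the two partners; a bond's progress is the share made of its change in Wiberg bond order between the path's two ends. 8.7 kcal/mol up to the saddle point, -58.0 kcal/mol from end to end of the path. At the saddle point C8-C4 measures 2.32 Å (bond order 0.27) and N1-C9 measures 2.43 Å (bond order 0.21). At the saddle point the two forming bonds have come 24% of their way on the mean; its class, 273 steps computed alike, has a median of 23%, with eight of ten from 19% to 26%: this step lies inside that span. Of these steps the half with a reaction energy of -56.0 kcal/mol or under has its saddle points at a median of 22%, the other half at 25%: in this class the bonds have come less far at the saddle points of the more downhill steps; this step is of the more downhill half. Beside two other classes computed alike, from the most downhill on, each with its median reaction energy and the median of how far the bonds have come at its saddle points: this step's own class, 273 steps: -56.0 kcal/mol, 23%; 32 steps of the kind a cycloreversion of a primary ozonide to a carbonyl oxide and a carbonyl compound: -10.1 kcal/mol, 54%; 34 steps of the kind a [2+2] cycloreversion of a beta-lactam to an alkene and an isocyanate: +13.8 kcal/mol, 66%. Eight of ten or more of the steps of this step's class keep within 4 points of its median; allow for as much on a next step of the class; less far the more downhill that next step is.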